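`C[C@@:1]1([C:5](=O)c2ccc(C(F)(F)F)cc2)[CH:8]=[CH:7][CH:4]=[CH:2]1`

The bond to be made is C5-C8 and the bond to be broken is C5-C1, in the reaction `C[C@@:1]1([C:5](=O)c2ccc(C(F)(F)F)cc2)[CH:8]=[CH:7][CH:4]=[CH:2]1>>C[C:1]1=[CH:2][CH:4]=[CH:7][C@H:8]1[C:5](=O)c1ccc(C(F)(F)F)cc1`. C5 is the carbonyl carbon that carries the aryl ring with its trifluoromethyl group. In the reactant it stands on C1, the ring carbon that also bears the methyl group; in the product it stands on C8, the neighbouring ring atom, which keeps its hydrogen. The five-membered ring stays intact, and its double bonds change places: C1-C2 rises to a double bond and C7-C4 rises to a double bond, while C8-C7 drops to a single bond and C4-C2 drops to a single bond. As drawn, from left to right, this step is a [1,5]-sigmatropic shift of an acyl group around a cyclopentadiene ring. The saddle point and the minima on both sides were optimised at B3LYP-D3(BJ)/def2-SVP, and every other level named here is a single point on those geometries. How high is the barrier to this step, and what is the energy between its two minima? How far do these numbers differ from one level to another? Unless something else is named, an energy here is an electronic energy at B3LYP-D3(BJ)/def2-SVP in the gas phase, and a barrier is counted from the minimum at the reactant end of the path. For the geometry's own level, the calculation gives a barrier in electronic energy above the minimum at the reactant end of the path at B3LYP-D3(BJ)/def2-SVP in the gas phase that comes to 20.4 kcal/mol. Beside it stands a reaction energy in electronic energy between the minima at the two ends of the path at B3LYP-D3(BJ)/def2-SVP in the gas phase that comes to -4.9 kcal/mol. The first single point changes the basis set alone and yields a barrier in electronic energy above the minimum at the reactant end of the path at B3LYP-D3(BJ)/6-31G(d)//B3LYP-D3(BJ)/def2-SVP in the gas phase that comes to 20.6 kcal/mol. Its companion is a reaction energy in electronic energy between the minima at the two ends of the path at B3LYP-D3(BJ)/6-31G(d)//B3LYP-D3(BJ)/def2-SVP in the gas phase that comes to -4.8 kcal/mol. In electronic energy in the gas phase, the change from B3LYP-D3(BJ)/def2-SVP to B3LYP-D3(BJ)/6-31G(d)//B3LYP-D3(BJ)/def2-SVP moves the barrier, counted from the minimum at the reactant end of the path, by 0.2 kcal/mol, which counts as about the same. A change of functional comes next, on the basis set of the geometry's own level, and the computed result is a barrier in electronic energy above the minimum at the reactant end of the path at PBE0-D3(BJ)/def2-SVP//B3LYP-D3(BJ)/def2-SVP in the gas phase that comes to 18.5 kcal/mol. The companion here is a reaction energy in electronic energy between the minima at the two ends of the path at PBE0-D3(BJ)/def2-SVP//B3LYP-D3(BJ)/def2-SVP in the gas phase that comes to -5.1 kcal/mol. In electronic energy in the gas phase, the change from B3LYP-D3(BJ)/def2-SVP to PBE0-D3(BJ)/def2-SVP//B3LYP-D3(BJ)/def2-SVP lowers the barrier, counted from the minimum at the reactant end of the path, by 1.9 kcal/mol. This functional with a second basis set yields a barrier in electronic energy above the minimum at the reactant end of the path at PBE0-D3(BJ)/def2-TZVP//B3LYP-D3(BJ)/def2-SVP in the gas phase that comes to 17.9 kcal/mol. Beside that barrier stands a reaction energy in electronic energy between the minima at the two ends of the path at PBE0-D3(BJ)/def2-TZVP//B3LYP-D3(BJ)/def2-SVP in the gas phase that comes to -5.3 kcal/mol. In electronic energy in the gas phase, the change from B3LYP-D3(BJ)/def2-SVP to PBE0-D3(BJ)/def2-TZVP//B3LYP-D3(BJ)/def2-SVP lowers the barrier, counted from the minimum at the reactant end of the path, by 2.5 kcal/mol. The final single point brings a third functional and yields a barrier in electronic energy above the minimum at the reactant end of the path at ωB97M-V/def2-TZVP//B3LYP-D3(BJ)/def2-SVP in the gas phase that comes to 21.8 kcal/mol. Its companion is a reaction energy in electronic energy between the minima at the two ends of the path at ωB97M-V/def2-TZVP//B3LYP-D3(BJ)/def2-SVP in the gas phase that comes to -4.2 kcal/mol. In electronic energy in the gas phase, the change from B3LYP-D3(BJ)/def2-SVP to ωB97M-V/def2-TZVP//B3LYP-D3(BJ)/def2-SVP raises the barrier, counted from the minimum at the reactant end of the path, by 1.4 kcal/mol.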